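A: On seeing `CC(=O)OCc1ccc(-[c:2]2[n:1][s:3][c:9](=O)[o:6]2)o1>>CC(=O)OCc1ccc([C:2]#[N+:1][S-:3])o1.O=[C:9]=[O:6]`, the forecaster thought that the five-membered ring would come apart into two fragments.

B: What class of step is that?

A: As drawn, from left to right, this step is a loss of carbon dioxide from a 1,3,4-oxathiazol-2-one to a nitrile sulfide.

B: Which bonds go?

A: The drawing answers that: C2-O6 breaks and S3-C9 breaks. C2 keeps the furan ring and stays joined to N1, and N1 stays joined to S3. C9 departs with O6 and the exocyclic oxygen.

B: What height did the forecaster expect for the climb?

A: It reasoned that the furan ring on C2 should spread the positive charge of the forming dipole and ease the climb. It also reasoned that the departure of a molecule as stable as carbon dioxide should keep the barrier from going higher. The forecaster judged that the ester-bearing side chain would be too remote to matter.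

B: And the two ring bonds? Would they stretch alike?

A: The forecaster expected a difference. It reasoned that S3-C9 would be the weaker and longer bond in the reactant, and that sulfur would tolerate the partial negative charge developing there. S3-C9 should therefore stretch further at the transition state. C2-O6 was expected to stretch less as the stronger bond, even with help from the furan conjugation.

B: What look did it give the transition state?

A: The forecaster pictured both bonds well past their equilibrium lengths, with the fragments still clearly bound and carbon dioxide not yet linear. The forecaster concluded that the transition state would be central.

B: Now the calculation. Where do the energies stand?

A: The convention comes ahead of any figure: barriers are counted from the minimum at the reactant end of the path; unless something else is named they are given in electronic energy, in the gas phase, at ωB97X-D/def2-TZVP//B3LYP-D3(BJ)/def2-SVP. The calculation gives the step a barrier in electronic energy above the minimum at the reactant end of the path at ωB97X-D/def2-TZVP//B3LYP-D3(BJ)/def2-SVP in the gas phase that comes to 42.9 kcal/mol. The blind forecast of 37.0 kcal/mol for the barrier in electronic energy above the minimum at the reactant end of the path at ωB97X-D/def2-TZVP//B3LYP-D3(BJ)/def2-SVP in the gas phase lies 5.9 kcal/mol under the calculated value.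

B: And the other end of the path?

A: Next comes a 14.1 kcal/mol reaction energy in electronic energy between the minima at the two ends of the path at ωB97X-D/def2-TZVP//B3LYP-D3(BJ)/def2-SVP in the gas phase.

B: How many stages does the path have?

A: The path runs in one stage.

B: Take the carbon-oxygen bond of the ring.

A: The computed path has C2-O6 at 1.37 Å at the reactant end of the path and C2-O6 at 2.03 Å at the transition state. The forecast of 1.85 Å for C2-O6 is 0.18 Å shorter than the calculated value.

B: And the bond from sulfur to the carbonyl carbon?

A: Here the optimised structures give S3-C9 at 1.79 Å at the reactant end of the path and S3-C9 at 2.22 Å at the transition state. The forecast of 2.40 Å for S3-C9 is 0.18 Å longer than the calculated value. The guess that S3-C9 would stretch further does not hold: C2-O6 has lengthened more.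

B: Lengths aside, what do the bonds look like electronically?

A: By bond order is meant the Wiberg bond order in the IAO basis, by charge the IAO charge, at B3LYP-D3(BJ)/def2-SVP. The saddle point carries a C2-O6 bond order of 0.28 at the transition state and an S3-C9 bond order of 0.51. Beside them stand a C2-N1 bond order of 2.21 and a C9-O6 bond order of 1.55.

B: What motion crosses the saddle point?

A: The calculation locates it with a single imaginary frequency of 443i cm-1. C2-O6 makes up 60% of the stretching of the two breaking bonds in the imaginary mode, and S3-C9 makes up 40% of the stretching of the two breaking bonds in the imaginary mode.

B: How far have the breaking bonds come?

A: C2-O6 stands at 73% of its change in bond order at the transition state, and S3-C9 stands at 51% of its change in bond order. The two breaking bonds have made 62% of their change in bond order on average. At the transition state, C2-O6 is further along than S3-C9.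

B: And the look of the transition state?

A: The blind forecast that the transition state would be central does not hold: this is a late transition state.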